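Let us put the step on the board: `Br[C:1]([CH:5]=[CH2:2])=[CH2:7].CC(C)OC[CH:4]=[O:6]>>CC(C)OC[C@H:4]1[CH2:7][C:1](Br)=[CH:5][CH2:2][O:6]1`. We start with the bonds. C7-C4 and C2-O6 are the two new bonds. C7 is a methylene end of the diene and C4 is the aldehyde carbon; C2 is the other methylene end and O6 is the aldehyde oxygen. On the drawing, neither molecule loses a bond outright; the remaining changes are changes of bond order. C7-C1 drops to a single bond, C5-C2 drops to a single bond, and C4-O6 drops to a single bond, while C1-C5 rises to a double bond. Bromine stays on C1, and the isopropoxymethyl chain stays on C4. In the product, these atoms make up a six-membered ring with one oxygen in it.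

The step drawn here, read from left to right, is a hetero-Diels-Alder reaction of a diene with a heterodienophile.

At the saddle point, the reacting atoms form a ring of six atoms, and its shape is exo. We have the saddle point and the minima on both sides as optimised at B3LYP-D3(BJ)/def2-SVP, and every other level on our board is a single point on those geometries. Two questions stand open. How high is the barrier at the geometry's own level? And what does each of the other levels give for this saddle point?

We fix our terms now: energies are given in electronic energy at B3LYP-D3(BJ)/def2-SVP in the gas phase and a barrier is counted from the separated molecules, unless something else is named. For the geometry's own level, the calculation gives a barrier that comes to 18.2 kcal/mol in electronic energy above the separated molecules at B3LYP-D3(BJ)/def2-SVP in the gas phase. The step there carries a -31.8 kcal/mol reaction energy in electronic energy between the separate, relaxed molecules of the two sides at B3LYP-D3(BJ)/def2-SVP in the gas phase.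

Now we take the other levels in turn, by name, and we begin with B3LYP/6-31G(d). Here we find a barrier that comes to 24.9 kcal/mol in electronic energy above the separated molecules at B3LYP/6-31G(d)//B3LYP-D3(BJ)/def2-SVP in the gas phase. For the two sides of the step, we write down a -24.8 kcal/mol reaction energy in electronic energy between the separate, relaxed molecules of the two sides at B3LYP/6-31G(d)//B3LYP-D3(BJ)/def2-SVP in the gas phase. Going from B3LYP-D3(BJ)/def2-SVP to B3LYP/6-31G(d)//B3LYP-D3(BJ)/def2-SVP, in electronic energy in the gas phase, raises the barrier, counted from the separated molecules, by 6.7 kcal/mol.

Let us move along the board to M06-2X/6-31G(d). On those geometries the calculation yields a barrier that comes to 20.7 kcal/mol in electronic energy above the separated molecules at M06-2X/6-31G(d)//B3LYP-D3(BJ)/def2-SVP in the gas phase. Beside it we note a -37.5 kcal/mol reaction energy in electronic energy between the separate, relaxed molecules of the two sides at M06-2X/6-31G(d)//B3LYP-D3(BJ)/def2-SVP in the gas phase. Going from B3LYP-D3(BJ)/def2-SVP to M06-2X/6-31G(d)//B3LYP-D3(BJ)/def2-SVP, in electronic energy in the gas phase, raises the barrier, counted from the separated molecules, by 2.5 kcal/mol.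

That leaves ωB97X-D/def2-SVP, which shares its basis set with the geometry's own level. On the same geometries we arrive at a barrier that comes to 21.6 kcal/mol in electronic energy above the separated molecules at ωB97X-D/def2-SVP//B3LYP-D3(BJ)/def2-SVP in the gas phase. Under it we write a -37.3 kcal/mol reaction energy in electronic energy between the separate, relaxed molecules of the two sides at ωB97X-D/def2-SVP//B3LYP-D3(BJ)/def2-SVP in the gas phase. Going from B3LYP-D3(BJ)/def2-SVP to ωB97X-D/def2-SVP//B3LYP-D3(BJ)/def2-SVP, in electronic energy in the gas phase, raises the barrier, counted from the separated molecules, by 3.4 kcal/mol.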